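`C[S:8]c1cc(F)cc(F)c1.C1CC1[C:3](=[O:1])[O:2][OH:6]`

Look at the sulfur. As drawn, S8 carries a methyl group and a benzene ring with two fluorines, each meta to S8. Now the partner: the carbonyl carbon C3 carries a three-membered ring, a double bond to O1 and a single bond to O2. O2 is joined to O6, and O6 carries H6. Here is the reaction: `C[S:8]c1cc(F)cc(F)c1.C1CC1[C:3](=[O:1])[O:2][OH:6]>>C[S@:8](c1cc(F)cc(F)c1)=[O:6].C1CC1[C:3]([OH:1])=[O:2]`. As drawn, from left to right, this step is an oxidation of a sulfide or thiophene at sulfur by a peracid.

What must change? S8-O6 forms and H6-O1 forms, while O6-H6 and O6-O2 break. C3-O1 drops to a single bond and O2-C3 rises to a double bond.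

What could you say from the structures alone? The forecaster reasoned that the two fluorines would make the sulfur lone pair less available. It thought sulfur should stay a good, soft nucleophile and the peroxy oxygen strongly electrophilic. Without solvent help, the barrier should sit a little above that of an electron-rich sulfide. And the reaction energy? The forecaster expected the loss of a weak oxygen-oxygen bond and the gain of a very strong sulfur-oxygen bond to govern it. The forecaster thought the fluorines should weaken that new bond only slightly.

How high is the climb, then? Barriers are counted from the separated molecules; unless something else is named they are given in electronic energy, in the gas phase, at ωB97M-V/def2-TZVP//B3LYP-D3(BJ)/def2-SVP. The calculation gives a barrier of 18.4 kcal/mol in electronic energy above the separated molecules at ωB97M-V/def2-TZVP//B3LYP-D3(BJ)/def2-SVP in the gas phase. The blind forecast of 16.0 kcal/mol for the barrier in electronic energy above the separated molecules at ωB97M-V/def2-TZVP//B3LYP-D3(BJ)/def2-SVP in the gas phase came out 2.4 kcal/mol too low.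

Where does that count begin? Move the zero and you reach a barrier of 25.7 kcal/mol in electronic energy above the complex of the two partners at ωB97M-V/def2-TZVP//B3LYP-D3(BJ)/def2-SVP in the gas phase. How far apart do the two zeros lie on the geometry's own method? Counted from the complex of the two partners the barrier in electronic energy at B3LYP-D3(BJ)/def2-SVP in the gas phase is 11.1 kcal/mol higher than counted from the separated molecules. The depth of the complex is no sharp number here: in a double-zeta basis close partners borrow each other's basis functions, and that lowers both the complex and the transition state by a few kcal/mol against the separated molecules.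

And if you keep the geometries and change the method? On the geometries optimised at B3LYP-D3(BJ)/def2-SVP, the saddle point's and those of the minima on both sides, the barrier in electronic energy above the separated molecules in the gas phase comes to 7.3 kcal/mol at B3LYP-D3(BJ)/def2-SVP, 11.2 kcal/mol at PBE0-D3(BJ)/def2-SVP, 18.1 kcal/mol at ωB97X-D/def2-SVP, 18.7 kcal/mol at ωB97X-D/def2-TZVP and 18.4 kcal/mol at ωB97M-V/def2-TZVP. Start with one comparison: going from B3LYP-D3(BJ)/def2-SVP to PBE0-D3(BJ)/def2-SVP//B3LYP-D3(BJ)/def2-SVP, in electronic energy in the gas phase, raises the barrier, counted from the separated molecules, by 3.9 kcal/mol. Take a second: going from B3LYP-D3(BJ)/def2-SVP to ωB97X-D/def2-SVP//B3LYP-D3(BJ)/def2-SVP, in electronic energy in the gas phase, raises the barrier, counted from the separated molecules, by 10.7 kcal/mol. The third one reads across to the triple-zeta basis: going from B3LYP-D3(BJ)/def2-SVP to ωB97X-D/def2-TZVP//B3LYP-D3(BJ)/def2-SVP, in electronic energy in the gas phase, raises the barrier, counted from the separated molecules, by 11.4 kcal/mol.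

What does a surrounding continuum do? Take one solvent in two models: going from the gas phase to a conductor-like polarizable continuum model of acetonitrile at B3LYP-D3(BJ)/def2-SVP, in electronic energy, lowers the barrier, counted from the separated molecules, by 1.7 kcal/mol, and going from the gas phase to the SMD (solvation model based on density) continuum model of acetonitrile at B3LYP-D3(BJ)/def2-SVP, in electronic energy, moves the barrier, counted from the separated molecules, by 0.4 kcal/mol, which counts as about the same. Then take a second solvent the same way: going from the gas phase to a conductor-like polarizable continuum model of toluene at B3LYP-D3(BJ)/def2-SVP, in electronic energy, moves the barrier, counted from the separated molecules, by 0.7 kcal/mol, which counts as about the same, and going from the gas phase to the SMD (solvation model based on density) continuum model of toluene at B3LYP-D3(BJ)/def2-SVP, in electronic energy, moves the barrier, counted from the separated molecules, by 0.7 kcal/mol, which counts as about the same.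

Where does the step lead? The path has a reaction energy in electronic energy between the minima at the two ends of the path at ωB97M-V/def2-TZVP//B3LYP-D3(BJ)/def2-SVP in the gas phase that comes to -46.8 kcal/mol. It also has a reaction energy in electronic energy between the minima at the two ends of the path at B3LYP-D3(BJ)/def2-SVP in the gas phase that comes to -36.2 kcal/mol. The two sides show a reaction energy in electronic energy between the separate, relaxed molecules of the two sides at ωB97M-V/def2-TZVP//B3LYP-D3(BJ)/def2-SVP in the gas phase that comes to -41.8 kcal/mol. The blind forecast of -56.0 kcal/mol for the reaction energy in electronic energy between the separate, relaxed molecules of the two sides at ωB97M-V/def2-TZVP//B3LYP-D3(BJ)/def2-SVP in the gas phase came out 14.2 kcal/mol too low.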